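Reaction as drawn: `CS(=O)(=O)[C:3]([CH:8]=[CH2:9])=[CH2:4].C/[CH:7]=[CH:1]\[N+](=O)[O-]>>CS(=O)(=O)[C:3]1=[CH:8][CH2:9][C@H:7](C)[C@H:1]([N+](=O)[O-])[CH2:4]1`. Left side, reading the groups: a methylsulfonyl group sits on C3, and C3 carries the methylene end C4 and also C8, which is joined to the terminal C9. In the other molecule, C7 carries a methyl group and C1 carries a nitro group. The methyl and nitro groups therefore stand directly on reacting atoms, whereas the methylsulfonyl group stands on C3, next to the reacting atom C4.

The bonds to keep in view: C9-C7 forms and C4-C1 forms. In the product a ring of six carbons closes, running C3, C8, C9, C7, C1, C4. C8-C3 rises to a double bond, while C9-C8 drops to a single bond, C3-C4 drops to a single bond and C7-C1 drops to a single bond.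

As drawn, from left to right, this step is a Diels-Alder reaction.

The saddle point and the minima on both sides were optimised at B3LYP-D3(BJ)/def2-SVP in the gas phase. At that saddle point the reacting atoms form a ring of six atoms, and it is exo, with nitro as the reference group. Every other level in these notes is a single point on those geometries.

Open questions for later: how high is this saddle point above the separated molecules, and what energy lies between the two sides? How far does each number differ from level to level?

Convention for these notes: unless something else is named, an energy here is an electronic energy at B3LYP-D3(BJ)/def2-SVP in the gas phase and a barrier is counted from the separated molecules. For the saddle point, the calculation gives a barrier of 10.1 kcal/mol in electronic energy above the separated molecules at B3LYP-D3(BJ)/def2-SVP in the gas phase. The whole step comes out with a reaction energy that comes to -52.8 kcal/mol in electronic energy between the separate, relaxed molecules of the two sides at B3LYP-D3(BJ)/def2-SVP in the gas phase.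

Now the single points, one functional after another, then one basis set after another. Start with B3LYP/6-31G(d). The saddle point here stands at a barrier of 19.2 kcal/mol in electronic energy above the separated molecules at B3LYP/6-31G(d)//B3LYP-D3(BJ)/def2-SVP in the gas phase. For the two sides, this single point has a reaction energy that comes to -43.6 kcal/mol in electronic energy between the separate, relaxed molecules of the two sides at B3LYP/6-31G(d)//B3LYP-D3(BJ)/def2-SVP in the gas phase. With B3LYP-D3(BJ)/def2-SVP as the reference, B3LYP/6-31G(d)//B3LYP-D3(BJ)/def2-SVP gives a barrier, counted from the separated molecules, that is 9.1 kcal/mol higher, in electronic energy in the gas phase.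

Next, the same basis set with another functional, M06-2X/6-31G(d). Its single point comes to a barrier of 12.4 kcal/mol in electronic energy above the separated molecules at M06-2X/6-31G(d)//B3LYP-D3(BJ)/def2-SVP in the gas phase. The two sides are separated by a reaction energy that comes to -58.5 kcal/mol in electronic energy between the separate, relaxed molecules of the two sides at M06-2X/6-31G(d)//B3LYP-D3(BJ)/def2-SVP in the gas phase. With B3LYP-D3(BJ)/def2-SVP as the reference, M06-2X/6-31G(d)//B3LYP-D3(BJ)/def2-SVP gives a barrier, counted from the separated molecules, that is 2.3 kcal/mol higher, in electronic energy in the gas phase.

Then the same functional with another basis set, M06-2X/def2-TZVP. For the saddle point, this last single point yields a barrier of 15.7 kcal/mol in electronic energy above the separated molecules at M06-2X/def2-TZVP//B3LYP-D3(BJ)/def2-SVP in the gas phase. The step as a whole carries a reaction energy that comes to -52.2 kcal/mol in electronic energy between the separate, relaxed molecules of the two sides at M06-2X/def2-TZVP//B3LYP-D3(BJ)/def2-SVP in the gas phase. With B3LYP-D3(BJ)/def2-SVP as the reference, M06-2X/def2-TZVP//B3LYP-D3(BJ)/def2-SVP gives a barrier, counted from the separated molecules, that is 5.6 kcal/mol higher, in electronic energy in the gas phase.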